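Which bonds have to be made and broken in `CO[C@@:4]1(C)[CH:5]=[CH:3][CH2:2]1>>CO/[C:4](C)=[CH:5]/[CH:3]=[CH2:2]`, and what does the barrier of this step come to in two kinds of calculation, and where does it stand among its class?

The step drawn here, read from left to right, is an electrocyclic ring opening of a cyclobutene.

Only C4-C2 has to be broken; nothing has to be made between atoms that stand apart. The other three changes are changes of order between atoms already joined: C4-C5 rises to a double bond, C3-C2 rises to a double bond, and C5-C3 drops to a single bond. All four bonds of the ring are therefore involved.

The reactant is a four-membered carbocycle whose ring runs from C4 through C5, C3 and C2 and back to C4. C5 and C3 are its two alkene carbons, each bearing one hydrogen, and C2 is a methylene carbon with two hydrogens. All the substituents sit on C4, which carries a methoxy group and a methyl group besides its two ring bonds, so C4 is the one stereocentre drawn in the molecule. The bonds from C4 to the methoxy oxygen and to the methyl carbon are untouched in this step.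

The product is an open-chain diene: C4-C5 and C3-C2 are its double bonds, linked through C5-C3. C2 is now a terminal methylene, and C4 is an alkene carbon bearing the methoxy and methyl groups. The stereocentre is gone, and the drawn structure has a defined double-bond geometry in its place: across C4-C5 the methoxy group stands trans to C3 and the methyl group cis to it.

On geometries from B3LYP-D3(BJ)/def2-SVP throughout: electronic energies in the gas phase, with barriers from the reactant at its lowest located minimum. Between B3LYP/def2-SVP and B3LYP-D3(BJ)/def2-SVP this step's barrier moves by -0.2 kcal/mol: from 26.7 kcal/mol to 26.5 kcal/mol. For that change the class's median is -0.7 kcal/mol over 208 steps computed alike; eight of ten lie between -1.0 kcal/mol and +0.1 kcal/mol; this step lies inside that span. Add the class's median to a barrier at B3LYP/def2-SVP: in eight of ten or more of these steps the sum lay within 0.8 kcal/mol of the barrier at B3LYP-D3(BJ)/def2-SVP; on a next step of the class allow for as much. On this step itself 26.7 kcal/mol with the median added gives 26.0 kcal/mol, 0.5 kcal/mol from the 26.5 kcal/mol at B3LYP-D3(BJ)/def2-SVP: within that allowance.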